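The bonds to be made in `Clc1ccc([C:7]#[N+:2][S-:4])cc1.Cl[C:5]#[CH:1]>>Clc1ccc(-[c:7]2[n:2][s:4][c:5](Cl)[cH:1]2)cc1` are C7-C1 and S4-C5. As drawn, from left to right, this step is a 1,3-dipolar cycloaddition of a nitrile sulfide to an alkyne. The nitrile sulfide carries a para-chlorophenyl group on C7, and its chain runs from C7 through N2, which bears the formal positive charge, to S4, which bears the formal negative charge. The other reactant, chloroethyne, is a terminal alkyne: C1 bears the hydrogen and C5 the chlorine. C7-C1 joins the aryl-bearing carbon of the nitrile sulfide to the hydrogen-bearing carbon of the alkyne, and S4-C5 joins the sulfur to the chlorine-bearing carbon. C7-N2 is drawn as a triple bond in the nitrile sulfide and C1-C5 as a triple bond in chloroethyne; in the product neither is drawn triple. The product holds a five-membered ring of one sulfur, one nitrogen and three carbons, and it carries no formal charges. Its chlorine substituent stands on the ring carbon next to sulfur, its para-chlorophenyl group on the ring carbon next to nitrogen, and the one ring hydrogen on the carbon between them. A solvent model enters by single points alone, on the geometries optimised in the gas phase; the zero of every barrier is the separated molecules; every barrier here is an electronic energy at B3LYP-D3(BJ)/def2-SVP. This step's barrier is 8.5 kcal/mol in the gas phase and 9.6 kcal/mol in a conductor-like polarizable continuum model of toluene, and the shift is +1.1 kcal/mol. Looking at all 413 counted steps of this class, the shifts centre on a median of +1.3 kcal/mol, with eight of ten inside +1.0 kcal/mol to +2.0 kcal/mol; this step, itself counted, lies within that span. With a further step of the class in view, the barrier in the conductor-like model of toluene is estimated as the one in the gas phase plus 1.3 kcal/mol, plus or minus 0.7 kcal/mol, the span's greatest distance from the median; the margin takes up the spread of the shift: how near a continuum model comes to a real solvent is another matter; the margin of this class is larger than half of its median shift (0.7 kcal/mol against 1.3 kcal/mol): in eight of ten counted steps the barrier shifts the same way, by +1.0 kcal/mol at one end and +2.0 kcal/mol at the other. Worked through for this step, 8.5 kcal/mol plus 1.3 kcal/mol equals 9.8 kcal/mol, beside 9.6 kcal/mol computed in the conductor-like model of toluene, and that leaves 0.2 kcal/mol, inside the margin; without the 1.3 kcal/mol of the rule the gap is 1.1 kcal/mol.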